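`CO[C:8]1=[CH:4][CH:7]=[CH:3]C1.O=C/[CH:5]=[CH:6]/Cl`

Start with the bonds you have to make: C8-C5 and C3-C6 form. In the same step C5-C6, C8-C4 and C7-C3 each drop to a single bond, and C4-C7 rises to a double bond. Now look at who carries what. C8 and C3 are the two ends of the diene. C5 and C6 are the two carbons of the partner's double bond, with C5 bearing the aldehyde group and C6 a chlorine.

You have two reactions in front of you. The methoxy member starts from `CO[C:8]1=[CH:4][CH:7]=[CH:3]C1`, the chloro member from `Cl[C:8]1=[CH:4][CH:7]=[CH:3]C1`, and both take up `O=C/[CH:5]=[CH:6]/Cl`. Where does the varied group sit? Directly on C8, an atom that gains a bond. So two questions are open. What does the swap do to the barrier? And what do you find at the transition state, starting with the bond that grows from that very atom?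

Take the energies now. What follows is electronic energy at ωB97M-V/def2-TZVP on geometries from B3LYP-D3(BJ)/def2-SVP in the gas phase wherever nothing else is named, with each barrier counted from the separated molecules. The members are compared by their exo transition states, and the endo ones are left out. In the calculation, from the chloro member to the methoxy member the barrier in electronic energy above the separated molecules at ωB97M-V/def2-TZVP//B3LYP-D3(BJ)/def2-SVP in the gas phase goes down by 2.9 kcal/mol, from 15.2 kcal/mol to 12.3 kcal/mol.

Next, the transition states. Charges are IAO charges and bond orders are Wiberg bond orders in the IAO basis, at B3LYP-D3(BJ)/def2-SVP. The group stands on C8, and the bond to ask about is C8-C5. How far has it come? In the optimised structures, the share of its change in bond order that C8-C5 has made at the transition state of the chloro member, 25%, is larger than that at the transition state of the methoxy member, 12%. And how does C3-C6 stand against it? At the transition state of the methoxy member, C3-C6 is further along than C8-C5, and C3-C6 is further along than C8-C5 at the transition state of the chloro member. Now put the far end of the diene of one member beside that of the other: the two members are about the same in the share of its change in bond order that C3-C6 has made and the charge on C6, all at the transition state. Where on the path do these structures lie? The transition state is early in both members.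

Where does the step end? As computed, the reaction energy in electronic energy between the separate, relaxed molecules of the two sides at ωB97M-V/def2-TZVP//B3LYP-D3(BJ)/def2-SVP in the gas phase for the chloro member, -31.0 kcal/mol, is lower than that for the methoxy member, -28.2 kcal/mol. There is a second computed pair of barriers to set beside the first: the barrier in electronic energy above the separated molecules at B3LYP-D3(BJ)/def2-SVP in the gas phase for the methoxy member, 4.0 kcal/mol, is lower than that for the chloro member, 8.0 kcal/mol.

Now go back to the carbon that carries the group: the charge on C8 at the transition state of the chloro member, 0.02 e, is more negative than that at the transition state of the methoxy member, 0.27 e. What do you find at the other end of that bond, on C5? The charge on C5 at the transition state of the methoxy member, -0.28 e, is more negative than that at the transition state of the chloro member, -0.23 e. Does the charge on C5 go along with the barrier in this pair?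

In this pair the lower barrier in electronic energy above the separated molecules at ωB97M-V/def2-TZVP//B3LYP-D3(BJ)/def2-SVP in the gas phase goes with the more negative charge on C5 at the transition state.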